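Let us put the two structures on the board, `[CH:2]#[N+:9][S-:4]` on the left and `C1C[CH:1]=[CH:8]C1` beside it. In the left-hand molecule, C2 carries one hydrogen and a triple bond to N9. N9 carries the formal positive charge and is bonded to S4, which carries the formal negative charge, so we have a chain of three atoms with C2 and S4 at its ends. In the right-hand molecule, C1 and C8 are the two carbons of the double bond in a five-membered ring, and each of them carries one hydrogen and a ring methylene group.

Now the product, `C1C[C@@H:1]2[CH:2]=[N:9][S:4][C@@H:8]2C1`. It holds two five-membered rings that share one bond, and it carries no formal charges. Reading round the new ring, we meet C1, C2, N9, S4 and C8. C2-C1 forms and S4-C8 forms, so the two ends of the chain are joined to the two ends of the double bond. C1-C8 drops to a single bond. C2-N9, triple as drawn on the left, stands as a double bond in the product.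

Three things are open on the board. Where along the path does the transition state lie? How high is the barrier? And do the two new bonds change together or one after the other?

We walk along the path from the reactant end, and two conventions go up beside the drawing. Unless something else is named, an energy here is an electronic energy at B3LYP-D3(BJ)/def2-SVP in the gas phase, and a barrier is counted from the complex of the two partners. By bond order is meant the Wiberg bond order in the IAO basis, by charge the IAO charge.

We mark the saddle point on the line of the path, and the transition state comes at 26% of the stretch of the path in which the bonds change. At that spot we look at the two gaps between the atoms that are to be joined. 26% into the stretch of the path in which the bonds change, the electronic energy at B3LYP-D3(BJ)/def2-SVP in the gas phase stands at 8.0 kcal/mol above the complex of the two partners; C2-C1 is 2.24 Å long (bond order 0.27), S4-C8 is 2.91 Å long (0.21). For the climb, the calculation has a barrier in electronic energy above the complex of the two partners at B3LYP-D3(BJ)/def2-SVP in the gas phase that comes to 8.0 kcal/mol. Beside it we write a barrier in electronic energy above the complex of the two partners at ωB97M-V/def2-TZVP//B3LYP-D3(BJ)/def2-SVP in the gas phase that comes to 11.5 kcal/mol. How far have the changes come at the saddle point? Judged by how far the bond changes have come, the transition state is early.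

We go on along the stretch and make one mark along the line for each new bond. C2-C1 reaches half of its change at 39% of the stretch of the path in which the bonds change. S4-C8 reaches half of its change at 47% of that stretch. Over the whole stretch, along the path the bonds change in one stage.

Our last look goes to the product end of the stretch, where we read the same two distances again, now between atoms of the new ring. 99% into the stretch of the path in which the bonds change, the electronic energy at B3LYP-D3(BJ)/def2-SVP in the gas phase stands at 35.2 kcal/mol below the complex of the two partners; C2-C1 is 1.52 Å long (bond order 0.98), S4-C8 is 2.14 Å long (0.86).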